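How far has this step got at its saddle point, and how high does that saddle point stand?

The step as drawn: `COC[N+:4](=[CH2:5])[B-:3](F)(F)[CH2:6]/[CH:1]=[CH:2]/C>>COC[N:4]([CH2:5][C@@H:2](C)[CH:1]=[CH2:6])[B:3](F)F`

As drawn, from left to right, this step is a transfer of the allyl group from boron to the imine carbon within the adduct of an allylborane with an imine, over a ring of six, giving an aminoborane.

Reading the left side: N4 carries the formal plus charge and a double bond to C5, and it also holds a methoxymethyl group. B3 carries the formal minus charge, two fluorines and a bond to N4. C6 is a methylene end joining B3 to C1, C1 is double-bonded to C2, and C2 bears the methyl group. The chain C2, C1, C6, B3, N4, C5 closes into a ring of six once C2 reaches C5.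

One bond forms, C2-C5, and one breaks, C6-B3. Comparing the two sides, C1-C6 rises to a double bond, C2-C1 drops to a single bond and N4-C5 drops to a single bond. N4-B3 is drawn single on both sides. In the product, C2 carries four different groups.

Open questions: how long are C2-C5 and C6-B3 at the saddle point, and what shape does the ring take?

The optimised saddle point has 2.11 Å for C2-C5 and 1.78 Å for C6-B3 at the transition state. Its six ring atoms lie roughly as in the chair form of cyclohexane. For scale, the calculation has C6-B3 at 1.64 Å at the reactant end of the path and C2-C5 at 1.54 Å at the product end of the path.

Now for bond orders: the charges are IAO charges and the bond orders are of Wiberg's kind, in the IAO basis, at B3LYP-D3(BJ)/def2-SVP. How far has each reacting bond come? The saddle point shows a C2-C5 bond order of 0.41 at the transition state and a C6-B3 bond order of 0.63. C2-C5 has made 38% of its change in bond order, and C6-B3 has made 25% of its change in bond order. The two forming and breaking bonds have made 32% of their change in bond order on average.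

What about the bonds at N4? The structure there has an N4-C5 bond order of 1.41 and an N4-B3 bond order of 0.84. The allyl chain shows a C1-C6 bond order of 1.27 and a C2-C1 bond order of 1.46.

What does the charge on C5 do on the way to the saddle point? The computed values are -0.04 e on C5 at the reactant end of the path and -0.09 e on C5 at the transition state.

Where does that put the saddle point between the two ends? The transition state is early, and the path runs in one stage.

How high is the climb? For the energies, unless the sentence names something else, read every energy as electronic energy at ωB97M-V/def2-TZVP on geometries from B3LYP-D3(BJ)/def2-SVP in the gas phase and every barrier as measured from the reactant at its lowest located minimum. In the calculation, with the saddle point and the minima on both sides kept as optimised at B3LYP-D3(BJ)/def2-SVP, the barrier in electronic energy above the reactant at its lowest located minimum in the gas phase comes to 3.2 kcal/mol at B3LYP-D3(BJ)/def2-SVP, 2.9 kcal/mol at B3LYP-D3(BJ)/6-31G(d), 1.2 kcal/mol at PBE0-D3(BJ)/def2-SVP, 5.5 kcal/mol at ωB97X-D/6-311+G(d,p) and 5.8 kcal/mol at ωB97M-V/def2-TZVP.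

Where does the step end? It closes with a -29.8 kcal/mol reaction energy in electronic energy between the reactant and the product, each at its lowest located minimum at ωB97M-V/def2-TZVP//B3LYP-D3(BJ)/def2-SVP in the gas phase.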